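`FC(F)(F)[C:6]([CH:4]=[CH2:9])=[CH2:1].COC(=O)[C:3](Br)=[CH2:7]`

Two bonds have to be made here: C9-C3 forms between a methylene end of the diene and the substituted carbon of the alkene, and C1-C7 forms between the other methylene end of the diene and the methylene end of the alkene. No atom or group leaves either molecule. In the same step C9-C4, C6-C1 and C3-C7 each drop to a single bond, and C4-C6 rises to a double bond. The diene is `FC(F)(F)[C:6]([CH:4]=[CH2:9])=[CH2:1]`, an open chain of four carbons, C1, C6, C4 and C9, with a double bond at each end. Its inner carbon C6 bears the trifluoromethyl group, the other inner carbon C4 carries one hydrogen, and C1 and C9 are the methylene ends. The alkene is `COC(=O)[C:3](Br)=[CH2:7]`: C7 is a methylene end, and C3 bears a bromine atom and a methyl ester group, attached through its carbonyl carbon. Both of these substituents sit directly on a carbon that gains a new bond, whereas the trifluoromethyl group sits on C6, which is bonded to the reacting carbon C1 and takes part in no new bond. At the transition state the reacting atoms form a ring of six atoms, with the diene s-cis and the arrangement exo. The product is `COC(=O)[C@:3]1(Br)[CH2:9][CH:4]=[C:6](C(F)(F)F)[CH2:1][CH2:7]1`, a cyclohexene whose ring runs C3, C9, C4, C6, C1, C7 and back to C3. The trifluoromethyl group stays on C6, now an alkene carbon of the ring, and C4 is the other alkene carbon, with its one hydrogen. Bromine and the ester group both stay on C3, now a ring carbon with four different neighbours. C3 and C6 lie opposite each other on the ring, with C9 and C4 between them in one direction and C7 and C1 in the other. 38 reactions that we have computed ourselves make up a card of this reaction's class: each, as drawn, a Diels-Alder reaction, each with a path that joins its two ends; all of them are computed here along the path that puts the dienophile's carbonyl, cyano or nitro group exo (away from the diene's inner carbons) and places the carbon that bears it 1,4 to the diene's substituted carbon on the new ring, and pair a 2-substituted open-chain diene with a 1,1-disubstituted alkene. The level is ωB97M-V/def2-TZVP//B3LYP-D3(BJ)/def2-SVP in the gas phase, the energies are electronic, and a barrier counts from the separated molecules. Eight of ten barriers of the card lie between 14.9 kcal/mol and 18.5 kcal/mol; the median is 16.8 kcal/mol. How far such an estimate carries, the members show: left out in turn and given the median of the others, they are missed by 1.4 kcal/mol on the mean; for 82% of them the estimate lies within two kcal/mol. This reaction's own estimate, made without it, is 17.0 kcal/mol. The barrier from the calculation itself is 16.2 kcal/mol. Among the card's barriers this one lies inside the span that holds eight of ten. The estimate came out 0.8 kcal/mol too high, a miss smaller than the card's mean error of 1.4 kcal/mol. At the saddle point, for C9-C3 the card's middle eight tenths run from 2.51 Å to 2.79 Å, the card's estimate is 2.62 Å, the calculated length 2.56 Å; for C1-C7 the card's middle eight tenths run from 1.99 Å to 2.09 Å, the card's estimate is 2.03 Å, the calculated length 2.05 Å. As judged by how far its bonds have changed, the saddle point is early.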